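Student: Which bonds have to be made and broken in `CO/[C:9](=[N:2]\C)[N-:8][N+:6]#[C:7]c1cccc(C#N)c1>>CO[c:9]1[n:2](C)[c:7](-c2cccc(C#N)c2)[n:6][n:8]1`, and how high is the barrier?

Tutor: The bond to be made is C7-N2, and the bonds that change their order are C9-N2, N8-C9 and C7-N6. As drawn, from left to right, this step is a ring closure of an N-imidoyl nitrile imine to a 4H-1,2,4-triazole. Between any two atoms, the drawing breaks nothing outright: each bond of the reactant is still there in the product, some with a new order.

Take the reactant as drawn. It is an open chain of five atoms, running N2, C9, N8, N6, C7, with N2 and C7 at its two ends. C9 carries a methoxy group, and a double bond joins it to N2, which bears a methyl group. N8 carries the formal negative charge and has single bonds to C9 and to N6. N6 carries the formal positive charge and is joined to C7 by a triple bond. C7 bears a benzene ring, and that ring has a cyano group meta to C7.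

Now let the two ends of the chain meet. C7-N2 forms, and a five-membered ring closes. In the drawing of the product, C9-N2 drops to a single bond, N8-C9 rises to a double bond, and C7-N6 drops from a triple to a double bond. The two formal charges are gone, and N2 now stands between C9 and C7 with its methyl group as third substituent.

The two barriers are taken from the reactant at its lowest located minimum; one level serves throughout, B3LYP-D3(BJ)/def2-SVP, for geometries and harmonic frequencies too; free energies are for an ideal gas at 1 atm, 298.15 K; in this class one molecule passes through the saddle point. A Gibbs free energy of activation adds to the electronic barrier the changes in zero-point energy, thermal enthalpy and, times minus the temperature, entropy. The electronic barrier of this step, 5.5 kcal/mol, becomes 6.1 kcal/mol in free energy: the correction amounts to +0.6 kcal/mol. Taken alone the entropy term amounts to +1.5 kcal/mol; with one molecule, translation is kept and rotation nearly so, and what changes is vibration. The class is counted over 65 steps: their median correction is +0.6 kcal/mol, and four in five of them fall between 0.0 kcal/mol and +1.2 kcal/mol; the step told here lies inside that range. The rule to carry over: electronic barrier plus 0.6 kcal/mol gives the barrier in free energy, within 0.6 kcal/mol for at least four in five counted steps. On this step the rule predicts 6.1 kcal/mol, the calculation finds 6.1 kcal/mol, 0.0 kcal/mol away, inside the margin.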